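`COC(=O)C[N+:4]([B-:2](F)(F)[CH2:6][CH:9]=[CH2:3])=[CH2:8]>>COC(=O)C[N:4]([B:2](F)F)[CH2:8][CH2:3][CH:9]=[CH2:6]`

`FC(F)[N+:4]([B-:2](F)(F)[CH2:6][CH:9]=[CH2:3])=[CH2:8]>>FC(F)[N:4]([B:2](F)F)[CH2:8][CH2:3][CH:9]=[CH2:6]`

The two reactions drawn here belong to one class: read from left to right, each is a transfer of the allyl group from boron to the imine carbon within the adduct of an allylborane with an imine, over a ring of six, giving an aminoborane.

Both reactants share one core: N4 is double-bonded to the methylene carbon C8 and single-bonded to B2, and B2 carries two fluorines and an allyl chain, with C6 attached to boron, C9 in the middle and C3 at the terminal methylene. N4 bears a formal positive charge and B2 a formal negative charge. In the (methoxycarbonyl)methyl member and the difluoromethyl member alike, the six atoms B2, N4, C8, C3, C9 and C6 are the reacting ring: C3-C8 forms and C6-B2 breaks. As drawn, C3-C9 drops to a single bond, C9-C6 rises to a double bond and N4-C8 drops to a single bond. The one group that is changed stands on N4: a methylene carrying a methyl ester in the (methoxycarbonyl)methyl member, a carbon with two fluorines and one hydrogen in the difluoromethyl member. This group sits next to the atoms that gain and lose a bond, C8 and B2, each one bond away on N4. Each product is an uncharged aminoborane: N4 carries the changed group, a boron with two fluorines, and the chain C8, C3, C9, C6, which ends in the C9-C6 double bond.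

All barriers here come from one level, B3LYP-D3(BJ)/def2-SVP, in the gas phase; both kinds of energy rest on the geometries computed at B3LYP-D3(BJ)/def2-SVP, and the harmonic frequencies are computed there too; for either member a barrier is the height above the reactant at its lowest located minimum; at 1.0 kcal/mol or less a gap counts as too close to call; zero-point-corrected means that the zero-point energy of the harmonic vibrations is added to the electronic energy. Each member's transition state is a boat; the chair paths are not compared here.

The barriers in electronic energy are 10.6 kcal/mol for the (methoxycarbonyl)methyl member and 5.0 kcal/mol for the difluoromethyl member: the difluoromethyl member has the lower barrier, by 5.6 kcal/mol.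

In the zero-point-corrected energy the calculation gives 10.8 kcal/mol for the (methoxycarbonyl)methyl member and 5.4 kcal/mol for the difluoromethyl member: the two lie 5.4 kcal/mol apart, and the difluoromethyl member has the lower barrier.

The (methoxycarbonyl)methyl member's barrier moves by +0.2 kcal/mol from electronic energy to the zero-point-corrected energy, the difluoromethyl member's by +0.4 kcal/mol: the gap (the difluoromethyl member's barrier less the (methoxycarbonyl)methyl member's) goes from -5.6 kcal/mol to -5.4 kcal/mol and so moves by 0.2 kcal/mol.

Across 182 counted pairs of 134 reactions in this class, a barrier's move has a median size of 0.3 kcal/mol, a gap's move one of 0.1 kcal/mol, and eight of ten gaps move by no more than 0.2 kcal/mol; taken over the 117 pairs whose gap is called in electronic energy: the same order in the zero-point-corrected energy in 113, the other order in none, too close to call in 4; this pair is one of those counted.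

When a further pair of the class is taken up, the estimate of the gap in the zero-point-corrected energy is the gap in electronic energy, to within 0.2 kcal/mol in eight cases of ten; the barriers themselves move at least twice as far: 0.3 kcal/mol in the median against 0.1 kcal/mol; what is counted is what the change of the kind of energy does to a pair's gap, not the error of the harmonic treatment.

This pair's gap moves by 0.2 kcal/mol, within the allowance of 0.2 kcal/mol; the pair's order holds: the difluoromethyl member has the lower barrier in electronic energy and in the zero-point-corrected energy.

How often such an estimate holds was counted on some computed cases of the class; for further cases it may hold less often.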